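`C[C:1]1=[C:6](F)[C@H:3]2CC[C@@H:2]1[C:4]2=[O:8]>>C[C:1]1=[CH:2]CC[CH:3]=[C:6]1F.[C-:4]#[O+:8]`

`C[C:1]1=[C:6](c2ccccc2)[C@@H:3]2CC[C@H:2]1[C:4]2=[O:8]>>C[C:1]1=[CH:2]CC[CH:3]=[C:6]1c1ccccc1.[C-:4]#[O+:8]`

Read from left to right, both reactions drawn here are of one class: each is a cheletropic loss of carbon monoxide from a cyclic ketone to a diene.

The fluoro member carries a fluorine atom on C6; the phenyl member carries a phenyl group on that atom, bonded through one of its ring carbons. Apart from this group, the two molecules have the same connections, and each label names the corresponding atom in both. Each reactant is a bicyclic ketone of seven ring atoms: a six-membered carbocycle spanned by a one-carbon carbonyl bridge. In the carbocycle, C1 bears a methyl group and is double-bonded to C6. C6 is bonded to the bridgehead C3 and C1 to the bridgehead C2, and a chain of two methylene groups links C3 and C2. C4 is the carbonyl carbon, bonded to C2 and C3 and double-bonded to O8.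

The two bonds that break are C3-C4 and C2-C4, and no bond forms. C6-C1 drops to a single bond, while C3-C6 rises to a double bond, C1-C2 rises to a double bond and C4-O8 rises to a triple bond. The changed group stands on C6, an atom of the drawn ring double bond that keeps its three neighbours. C6 is next to C3, one of the two atoms that part from C4. The products are carbon monoxide, made up of C4 and O8, and a cyclic diene with its double bonds at C1-C2 and C3-C6, its methyl group on C1 and the fluorine atom or the phenyl group on C6.

Either member's barrier starts from the reactant at its lowest located minimum; which barrier is the lower is said only for gaps over 1.0 kcal/mol; all barriers here are electronic energies in the gas phase; no structure is optimised anew for either level: the geometries are those of B3LYP-D3(BJ)/def2-SVP.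

At B3LYP-D3(BJ)/def2-SVP the calculation gives 34.0 kcal/mol for the fluoro member and 36.6 kcal/mol for the phenyl member: the fluoro member has the lower barrier, by 2.6 kcal/mol.

The fluoro member's barrier stands at 30.9 kcal/mol and the phenyl member's at 33.7 kcal/mol at B3LYP-D3(BJ)/def2-TZVP; between the two lies a gap of 2.8 kcal/mol, the fluoro member being the lower.

With the change of level the fluoro member's barrier moves by -3.1 kcal/mol and the phenyl member's by -2.9 kcal/mol: the gap (the phenyl member's barrier less the fluoro member's) goes from +2.6 kcal/mol to +2.8 kcal/mol and so moves by 0.2 kcal/mol.

For the 320 pairs counted in this class, which 264 reactions make up, the sizes of the moves have these medians: 3.4 kcal/mol for a barrier, 0.2 kcal/mol for a gap; for eight of ten gaps the move is 0.5 kcal/mol or less; of the 131 pairs whose gap is called at B3LYP-D3(BJ)/def2-SVP, the order at B3LYP-D3(BJ)/def2-TZVP is the same in 107, the reverse in none and too close to call in 24; this pair is among those counted.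

Should a further pair of this class come up, carry the gap over from B3LYP-D3(BJ)/def2-SVP to B3LYP-D3(BJ)/def2-TZVP unchanged and allow 0.5 kcal/mol, which covers eight cases of ten; a single barrier is another matter: its median move, 3.4 kcal/mol, is at least twice the gap's, 0.2 kcal/mol; what is counted is what the change of level does to a pair's gap, not the error of either level.

This pair's own move of the gap, 0.2 kcal/mol, lies within the 0.5 kcal/mol that covers eight cases of ten; and the order stands: the lower barrier is the fluoro member's at B3LYP-D3(BJ)/def2-SVP and at B3LYP-D3(BJ)/def2-TZVP.

How often such an estimate holds was counted on some computed cases of the class; for further cases it may hold less often.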